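The reactant `C/[N:9]=[C:1](\O)C[N:7]=[O:3]` carries two unsaturated groups on either side of one saturated methylene carbon. On one side stands the imine carbon C1, which bears a hydroxyl group and is doubly bonded to N9; N9 in turn bears a methyl group. On the other side stands the nitroso group, with N7 attached to the methylene carbon and O3 at the open end.

What must happen to reach `C[N+:9]1=[C:1](O)C[N-:7][O:3]1`? As drawn, no bond breaks. N9-O3 forms, and this closes a ring of five atoms made of N9, C1, the methylene carbon, N7 and O3. N7-O3 drops to a single bond. In the product N9 carries a formal positive charge and N7 a formal negative one, while the reactant is drawn without formal charges.

What would one expect from these structures alone? The forecaster reasoned that the lone pair on N9 attacks O3 and that the electrons of the nitroso double bond are pushed onto N7. With only one bond to make, it expected a single event with no intermediate. The forecaster thought that the new bond between two electronegative atoms would be weak and that no surroundings would help the separated charges. It therefore expected the product to lie above the reactant and the transition state to come late, with the ring largely closed. The forecaster held that the hydroxyl and methyl groups would steady the positive end only slightly and that O3 would be an unusual place to attack. From this it guessed the height of the barrier.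

Before any number, the conventions: barriers are counted from the minimum at the reactant end of the path; unless something else is named they are given in electronic energy, in the gas phase, at B3LYP-D3(BJ)/def2-SVP. As for the bonds, the charges are IAO charges and the bond orders are of Wiberg's kind, in the IAO basis.

Where do N9 and O3 stand near the start of the stretch? The calculation gives a point there: at 3% of the stretch of the path in which the bonds change the electronic energy at B3LYP-D3(BJ)/def2-SVP in the gas phase is 18.3 kcal/mol above the minimum at the reactant end of the path, with N9-O3 at 2.27 Å (bond order 0.06).

The thing to watch next is the same pair of atoms close to the product end. The calculation finds that at 97% of that stretch the energy is 66.6 kcal/mol, with N9-O3 at 1.43 Å (bond order 0.93).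

Where does the top of the path lie? According to the calculation, the transition state lies at 93% of the stretch of the path in which the bonds change. On this question, the blind forecast that the transition state would be late holds: judged by how far the bond changes have come, the transition state is late.

Does the path show any break in the way the bonds change? On that, the forecast that the path would run in one stage holds: along the path the bonds change in one stage.

How high is the climb? The calculation gives a barrier of 66.8 kcal/mol in electronic energy above the minimum at the reactant end of the path at B3LYP-D3(BJ)/def2-SVP in the gas phase. A second energy evaluation on the same geometry gives a barrier of 67.1 kcal/mol in electronic energy above the minimum at the reactant end of the path at ωB97M-V/def2-TZVP//B3LYP-D3(BJ)/def2-SVP in the gas phase. On the height, the blind forecast of 32.0 kcal/mol for the barrier in electronic energy above the minimum at the reactant end of the path at B3LYP-D3(BJ)/def2-SVP in the gas phase came out 34.8 kcal/mol too low.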